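The bonds to be made, and those that lose order, carry their atom labels in the reaction as drawn: `Cl[C:5]#[N+:8][O-:3].CC[C:4](C(=O)OC)=[CH2:7]>>CC[C@@:4]1(C(=O)OC)[O:3][N:8]=[C:5](Cl)[CH2:7]1`. The step drawn here, read from left to right, is a 1,3-dipolar cycloaddition of a nitrile oxide to an alkene.

The nitrile oxide `[O-:3][N+:8]#[C:5]Cl` has C5 carrying the chlorine atom and a triple bond to N8, and N8 is in turn bonded to O3. As drawn, N8 bears a formal positive charge and O3 a formal negative charge, so the molecule is neutral overall. The alkene `[CH2:7]=[C:4](CC)C(=O)OC` has its double bond between C4 and C7. C7 is a methylene end with two hydrogens. C4 has no hydrogen and carries two substituents: an ethyl group and a methyl ester group, attached through its carbonyl carbon.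

Two bonds form in this step. C5-C7 joins the carbon of the nitrile oxide to the methylene end of the alkene, and O3-C4 joins the oxygen of the nitrile oxide to the substituted alkene carbon. C5-N8 drops to a double bond, and C7-C4 drops to a single bond. The chlorine atom, the ethyl group and the ester group each stay on the atom that carries them in the reactants.

The product `CC[C@:4]1(C(=O)OC)[CH2:7][C:5](Cl)=[N:8][O:3]1` contains a new ring of five atoms and no formal charges. In it, C4 is a stereocentre, drawn in one configuration, bearing the ring oxygen, the ring methylene, the ethyl group and the ester group, while C5 bears the chlorine atom and a double bond to N8. In the calculation, the reacting atoms at the saddle point form a ring of five atoms, with the ester carbonyl group s-cis to the reacting C7-C4 double bond.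

On geometries from B3LYP-D3(BJ)/def2-SVP throughout: electronic energies in the gas phase, with barriers from the complex of the two partners. Counted from the separated molecules this step's barrier at B3LYP-D3(BJ)/def2-SVP is 1.0 kcal/mol: the two first bind to a complex 7.1 kcal/mol below them, and it is from that complex that the climb to the saddle point starts; so the barriers here count from it. Keep basis-set superposition in mind: with a double-zeta basis, partners that sit close use each other's basis functions, so the complex and the saddle point both come out a few kcal/mol too low relative to the separated molecules. This step's barrier is 8.1 kcal/mol at B3LYP-D3(BJ)/def2-SVP and 11.2 kcal/mol at ωB97M-V/def2-TZVP: it moves by +3.1 kcal/mol. The 1,474 steps of its class computed alike show +2.7 kcal/mol in the median for that change, eight of ten between +1.7 kcal/mol and +3.5 kcal/mol: this step lies inside that span. For a next step of this class computed alike: add the class's median to the barrier at B3LYP-D3(BJ)/def2-SVP and allow for 1.0 kcal/mol: in eight of ten or more of these steps the sum lay that near the barrier at ωB97M-V/def2-TZVP. For this step too the sum came within the allowance: 10.8 kcal/mol, 0.4 kcal/mol from its barrier at ωB97M-V/def2-TZVP; taken as it is, the barrier at B3LYP-D3(BJ)/def2-SVP misses that at ωB97M-V/def2-TZVP by 3.1 kcal/mol; this step is one of the 1,474 steps counted.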